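`Fc1c(F)c(F)c([C:3]([CH:8]=[C:9]=[O:6])=[O:4])c(F)c1F.[CH2:5]=[O:2]`

What can be read off the drawings? The ketene `[O:6]=[C:9]=[CH:8][C:3](=[O:4])c1c(F)c(F)c(F)c(F)c1F` carries a pentafluorophenyl group on C3, and C3 also holds the carbonyl oxygen O4; C8 links C3 to the ketene carbon C9. The aldehyde partner brings C5 and O2. Two bonds must form, O4-C5 and C9-O2, and in the hydrogen member they close the ring of `[O:6]=[C:9]1[CH:8]=[C:3](c2c(F)c(F)c(F)c(F)c2F)[O:4][CH2:5][O:2]1`. The two reactions differ in one group, the one on C5: hydrogen in formaldehyde, methyl in acetaldehyde. That group sits directly on an atom that gains a bond, and the pentafluorophenyl group is common to both members.

What should the methyl group do? The forecaster reasoned that the aldehyde would act mainly as an electrophile at carbon. It expected a methyl group on C5 to make that carbon a poorer electrophile and to stand in the way of O4. The forecaster concluded that the hydrogen member would have the lower barrier, and that easier donation from O2 would buy back part of the penalty. Energies are given in electronic energy at ωB97M-V/def2-TZVP//B3LYP-D3(BJ)/def2-SVP in the gas phase, unless something else is named, and a barrier is counted from the separated molecules. The blind forecast that the hydrogen member would have the lower barrier does not hold: the barrier in electronic energy above the separated molecules at ωB97M-V/def2-TZVP//B3LYP-D3(BJ)/def2-SVP in the gas phase for the hydrogen member, 2.9 kcal/mol, is higher than that for the methyl member, 1.3 kcal/mol. On the size of the gap, the blind forecast of 2.0 kcal/mol for the gap by which the hydrogen member would lie below the other, both barriers taken in electronic energy above the separated molecules at ωB97M-V/def2-TZVP//B3LYP-D3(BJ)/def2-SVP in the gas phase, came out 3.6 kcal/mol too large. In the calculation, the barrier in electronic energy above the separated molecules at ωB97M-V/def2-TZVP//B3LYP-D3(BJ)/def2-SVP in the gas phase of the methyl member lies 1.6 kcal/mol below that of the hydrogen member.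

What has to be known next is what each transition state looks like. The methyl group stands on C5, and O4-C5 is the bond that ends on that carbon. O4-C5 at the transition state of the methyl member, 2.36 Å, is longer than that bond at the transition state of the hydrogen member, 2.20 Å. And C9-O2, which ends on the aldehyde oxygen? C9-O2 at the transition state of the hydrogen member, 2.12 Å, is longer than that bond at the transition state of the methyl member, 2.08 Å. How do the two bonds stand against each other within each member? O4-C5 at the transition state of the hydrogen member, 2.20 Å, is longer than C9-O2, 2.12 Å, and O4-C5 at the transition state of the methyl member, 2.36 Å, is longer than C9-O2, 2.08 Å.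

Lengths are one measure; what of bond orders? The bond orders are of Wiberg's kind, in the IAO basis, at B3LYP-D3(BJ)/def2-SVP. How far have the forming bonds come in each member? The mean share of their change in bond order that the two forming bonds have made at the transition state of the hydrogen member, 17%, and that at the transition state of the methyl member, 15%, are about the same. The transition state is early in both members. How evenly do the two bonds change? The synchronicity at the transition state of the hydrogen member, 0.91, is larger than that at the transition state of the methyl member, 0.57. Where does the step end? The reaction energy in electronic energy between the separate, relaxed molecules of the two sides at ωB97M-V/def2-TZVP//B3LYP-D3(BJ)/def2-SVP in the gas phase for the hydrogen member, -35.0 kcal/mol, is lower than that for the methyl member, -32.3 kcal/mol.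

Does the O4-C5 distance go along with the barrier in this pair? In this pair the lower barrier in electronic energy above the separated molecules at ωB97M-V/def2-TZVP//B3LYP-D3(BJ)/def2-SVP in the gas phase goes with the longer O4-C5 distance at the transition state.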